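`[CH:6]#[N+:2][O-:5].CC[C:8](C)=[S:7]`

What does a trifluoromethyl group in place of the hydrogen on C6 do to the step that closes this ring? The hydrogen member runs as `[CH:6]#[N+:2][O-:5].CC[C:8](C)=[S:7]>>CC[C@@:8]1(C)[O:5][N:2]=[CH:6][S:7]1`, and the trifluoromethyl member as `FC(F)(F)[C:6]#[N+:2][O-:5].CC[C:8](C)=[S:7]>>CC[C@:8]1(C)[O:5][N:2]=[C:6](C(F)(F)F)[S:7]1`. Both start from the same second molecule, `CCC(C)=S`, and the two reactions differ in the group on C6 alone.

Reading around the product ring gives C6, N2, O5, C8 and S7, five atoms in all. Two bonds form, C6-S7 and O5-C8. S7-C8 drops to a single bond, and C6-N2, drawn as a triple bond in the reactant, stands as a double bond in the product. The varied group is attached directly to C6, an atom that gains a new bond. C6 itself stands two bonds from O5, the other atom of the chain that gains one.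

Three matters are open. Does the barrier move at all, and in which direction? Does the new group touch the bond at its own carbon, C6-S7, or does its effect reach O5-C8 at the opposite end of the chain? And do the two new bonds develop at an even pace in both members?

Barriers are counted from the separated molecules; unless something else is named they are given in electronic energy, in the gas phase, at ωB97M-V/def2-TZVP//B3LYP-D3(BJ)/def2-SVP. In the calculation, from the hydrogen member to the trifluoromethyl member the barrier in electronic energy above the separated molecules at ωB97M-V/def2-TZVP//B3LYP-D3(BJ)/def2-SVP in the gas phase goes down by 1.1 kcal/mol, from 5.7 kcal/mol to 4.6 kcal/mol.

The transition states come next, and with them the progress of each bond. By bond order is meant the Wiberg bond order in the IAO basis, at B3LYP-D3(BJ)/def2-SVP. As for the position on the path, the transition state is early in both members. The inquiry starts at the substituted carbon, with C6-S7. The two members are about the same in the mean share of their change in bond order that the two forming bonds have made and the share of its change in bond order that C6-S7 has made, all at the transition state.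

The next bond to ask about is O5-C8, at the opposite end of the chain. Here the share of its change in bond order that O5-C8 has made at the transition state of the trifluoromethyl member, 15%, is smaller than that at the transition state of the hydrogen member, 21%.

How evenly do the two new bonds develop in each member? On this point, the synchronicity at the transition state of the hydrogen member, 0.90, is larger than that at the transition state of the trifluoromethyl member, 0.74.

The step ends in the closed ring, and for that end point the reaction energy in electronic energy between the separate, relaxed molecules of the two sides at ωB97M-V/def2-TZVP//B3LYP-D3(BJ)/def2-SVP in the gas phase for the trifluoromethyl member, -53.6 kcal/mol, is lower than that for the hydrogen member, -48.3 kcal/mol.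

One further view of the barriers comes from the level used for the geometries, where the barrier in electronic energy above the separated molecules at B3LYP-D3(BJ)/def2-SVP in the gas phase for the trifluoromethyl member, 0.2 kcal/mol, is lower than that for the hydrogen member, 1.7 kcal/mol.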